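In `CC(=O)[N-:3]/[N+:6](C)=[N:7]/C.c1cc([C:9]#[CH:5])co1>>CC(=O)[N:3]1[N:6](C)[N:7](C)[CH:5]=[C:9]1c1ccoc1`, the reacting atoms carry an acetyl group on N3, a methyl group on N6, a second methyl group on N7, a furan ring on C9 and one hydrogen on C5. The step drawn here, read from left to right, is a 1,3-dipolar cycloaddition of an azimine to an alkyne. The azimine `C/[N:7]=[N+:6](\C)[N-:3]C(C)=O` is an open chain of three nitrogen atoms, N3, N6 and N7. As drawn, N3 bears the negative formal charge and is bonded directly to the carbonyl carbon of the acetyl group. N6, the central atom of the chain, bears the positive formal charge and a methyl group. N7 is joined to N6 by a double bond and bears the other methyl group. The alkyne `[CH:5]#[C:9]c1ccoc1` is a terminal one: C5 bears hydrogen, and C9 bears the furan ring. That ring has five atoms, one oxygen and four carbons, and C9 is attached to a ring carbon with no bond to the oxygen. Each end of the nitrogen chain meets one end of the alkyne. Two bonds form: N7-C5 joins the methyl-bearing end nitrogen to the hydrogen-bearing alkyne carbon, and N3-C9 joins the acetyl-bearing nitrogen to the furan-bearing alkyne carbon. Both new bonds arise in the same step. N7-N6 drops to a single bond, and C5-C9, a triple bond in the alkyne, becomes a double bond. The two reactants combine into one molecule, and no atom is lost. The product `CC(=O)[N:3]1[C:9](c2ccoc2)=[CH:5][N:7](C)[N:6]1C` carries no formal charge. It holds a five-membered ring made up of N3, N6, N7, C5 and C9, in which C5-C9 is the one double bond. Each ring nitrogen keeps its substituent: the acetyl group on N3 and the methyl groups on N6 and N7. The two methyl groups therefore stand on neighbouring ring atoms, and the acetyl group and the furan ring likewise stand on neighbouring ring atoms, N3 and C9. On C5, the hydrogen stands next to the methyl-bearing N7. A bond's progress is the share made of its change in Wiberg bond order from end to end of the path; the energies, electronic, in the gas phase, at B3LYP-D3(BJ)/def2-SVP, count from the complex of the two partners. The barrier comes to 17.8 kcal/mol, the reaction energy to -46.1 kcal/mol. At the saddle point N7-C5 measures 1.96 Å (bond order 0.43) and N3-C9 measures 2.44 Å (bond order 0.19). There the two forming bonds have come 28% of their way on the mean; in its class, 158 steps computed alike, the median is 30% and eight of ten lie between 28% and 32%: this step lies at the lower edge of that span, within a point of its end. Halved at the median of their reaction energies, -51.5 kcal/mol, these steps show a median of 29% at the saddle points of the more downhill half and of 30% in the other half: within a point of each other: in this class the two halves do not part; this step is of the less downhill half. Three classes, computed alike and ordered by their median reaction energies, each with that median and, behind it, the median of how far the bonds have come at its saddle points: this step's own class, 158 steps: -51.5 kcal/mol, 30%; 66 steps of the kind a transfer of two hydrogens from formic acid to a carbonyl group, drawn as one step: -17.7 kcal/mol, 42%; 54 steps of the kind an ester pyrolysis (syn elimination of an acid from a carboxylic or carbonic ester): +9.6 kcal/mol, 53%. Eight of ten or more of the steps of this step's class keep within 2 points of its median; allow for as much on a next step of the class.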